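Start with the drawing, and with what hangs on the atoms that carry labels: `N#CC[C@H:1]1[CH2:2][O:3][C:5]1=O>>N#CC[CH:1]=[CH2:2].O=[C:5]=[O:3]`. The step drawn here, read from left to right, is a loss of carbon dioxide from a beta-lactone ([2+2] cycloreversion to an alkene).

C1 is a ring carbon with one hydrogen and a side chain: a methylene group that ends in the cyano group. The carbon and nitrogen of that cyano group carry no labels. C1 is also the one stereocentre in the drawing. C2 is the ring methylene, with two hydrogens, bonded to C1 on one side and to the ring oxygen O3 on the other. C5 is the carbonyl carbon: it holds an unlabelled carbonyl oxygen outside the ring and is bonded to O3 and to C1. The ester link of the lactone is O3-C5, and C2-O3 joins that same oxygen to the methylene. Counted round, the molecule holds a four-membered ring of three carbons and one oxygen.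

Two bonds break. C1-C5 breaks, which takes the carbonyl carbon off the carbon with the side chain. C2-O3 breaks, which takes the ring oxygen off the methylene. These two bonds stand on opposite sides of the ring, so the molecule comes apart into two fragments: C1 with C2, and O3 with C5. New in the products are two double bonds, each between atoms that were already neighbours. C1-C2 rises to a double bond: C2 is now a methylene end, and C1 bears one hydrogen and the side chain, with its stereocentre gone. O3-C5 rises to a double bond, and C5 now bears two oxygens, each by a double bond, as carbon dioxide. The cyano group and its methylene stay as drawn.

In this class one molecule passes through the saddle point; level, geometries and harmonic frequencies: B3LYP-D3(BJ)/def2-SVP, gas phase; both barriers count from the reactant at its lowest located minimum. The energy that vibrations keep at absolute zero, the zero-point energy, differs between starting point and saddle point: that difference is added. 40.3 kcal/mol in electronic energy, 37.4 kcal/mol with zero-point energy: a correction of -2.9 kcal/mol. Four in five of 170 counted reactions of the class show a correction from -2.8 kcal/mol to -2.0 kcal/mol, median -2.4 kcal/mol. What to try on a further reaction of the class: take off 2.4 kcal/mol, allow a margin of 0.4 kcal/mol; at least four cases in five stayed inside that. Here: 40.3 kcal/mol less 2.4 kcal/mol leaves 37.9 kcal/mol, against 37.4 kcal/mol computed: 0.5 kcal/mol apart, outside the margin.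

How often such an estimate holds was counted on some computed cases of the class; for further cases it may hold less often.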